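Which bonds change in the step `COc1cccc[c:2]1[N+:9]#[C-:5]>>COc1cccc[c:2]1[C:5]#[N:9]`, and how high is its barrier?

The reacting ring carbon C2 of the reactant `COc1cccc[c:2]1[N+:9]#[C-:5]` bears the isocyano group through N9, and the ring carbon next to C2 bears a methoxy group. As drawn, from left to right, this step is a rearrangement of an isocyanide to a nitrile.

The reactant is a benzene ring with these two neighbouring substituents. The ring has six carbons, and the four that bear neither substituent each carry one hydrogen. C2 itself carries no hydrogen: its three bonding partners are its two ring neighbours and N9. The isocyano group is a linear-drawn chain of two atoms, with N9 bound to the ring and joined by a triple bond to the terminal carbon C5. As drawn, N9 has a formal positive charge and C5 a formal negative charge. C5 is bound to N9 alone and carries neither a hydrogen nor a further substituent.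

Two bonds change in this step, and both involve C2. C2-N9 breaks, which frees the isocyano group from the ring at its nitrogen end. C2-C5 forms, which attaches that same group to the same ring carbon at its carbon end. The triple bond between C5 and N9 is drawn on both sides, and the methoxy group and the other ring atoms keep their bonds as drawn.

The product `COc1cccc[c:2]1[C:5]#[N:9]` is an isomer of the reactant. Its new bond is C2-C5, so C5 now bears the ring and N9, N9 is the terminal atom of a cyano group, and every atom is drawn uncharged.

Both barriers are electronic energies in the gas phase, counted from the reactant at its lowest located minimum, on geometries from B3LYP-D3(BJ)/def2-SVP. This step's barrier reads 44.5 kcal/mol at B3LYP-D3(BJ)/def2-SVP and 41.9 kcal/mol at B3LYP-D3(BJ)/def2-TZVP, a move by -2.6 kcal/mol. The 192 steps of its class computed alike show -2.8 kcal/mol in the median for that change, eight of ten between -3.4 kcal/mol and -2.5 kcal/mol: this step lies inside that span. For a next step of this class computed alike: add the class's median to the barrier at B3LYP-D3(BJ)/def2-SVP and allow for 0.6 kcal/mol: so near the sum came to the barrier at B3LYP-D3(BJ)/def2-TZVP in eight of ten or more of these steps. Tried on this step: 41.7 kcal/mol expected, 41.9 kcal/mol found at B3LYP-D3(BJ)/def2-TZVP: off by 0.2 kcal/mol, inside the allowance.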